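`C=C/[CH:3]=[N+:4](/C)[O-:1].C[C:6]([N+](=O)[O-])=[CH2:2]>>C=C[C@H:3]1[N:4](C)[O:1][C@@:6](C)([N+](=O)[O-])[CH2:2]1`

`C/[CH:3]=[N+:4](/C)[O-:1].C[C:6]([N+](=O)[O-])=[CH2:2]>>C[C@@H:3]1[N:4](C)[O:1][C@:6](C)([N+](=O)[O-])[CH2:2]1`

Each of the two reactions drawn here, read from left to right, is a 1,3-dipolar cycloaddition of a nitrone to an alkene.

A single group separates the two drawings: C3 of the nitrone carries a vinyl group in the vinyl member and a methyl group in the methyl member. The rest of the nitrone is the same in both. C3 is doubly bonded to N4, N4 carries a methyl group and a formal positive charge, and O1 on N4 carries a formal negative charge. The alkene partner is also the same in both. C2 is a bare methylene end, and C6 carries a methyl group and a nitro group.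

In each reaction, two new bonds form: C3-C2 closes at one end and O1-C6 at the other. C3-N4 drops to a single bond, and C2-C6 drops to a single bond. No bond breaks as drawn. The changed group sits directly on C3, one end of the new C3-C2 bond. The double bond of the vinyl group stands unchanged in its product. Each product is an isoxazolidine, a five-membered ring of O1, N4, C3, C2 and C6. It carries a methyl group on N4, the methyl and nitro groups on C6, and the vinyl or methyl group on C3.

Each structure is optimised at B3LYP-D3(BJ)/def2-SVP, and the harmonic frequencies are computed on it at the same level; either member's barrier starts from the separated molecules; at 1.0 kcal/mol or less a gap counts as too close to call; the barriers are told at B3LYP-D3(BJ)/def2-SVP, in the gas phase, all of them; a free energy here means 298.15 K and an ideal gas at 1 atm for every molecule; the free energy, unlike the electronic energy, counts that two separate molecules give up free motion to reach one saddle point. The members are compared by their exo transition states, and the endo ones are left out.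

In electronic energy the calculation gives 7.5 kcal/mol for the vinyl member and 4.2 kcal/mol for the methyl member: the two lie 3.3 kcal/mol apart, and the methyl member has the lower barrier.

In free energy the barrier is 22.5 kcal/mol for the vinyl member and 19.8 kcal/mol for the methyl member: the two lie 2.7 kcal/mol apart, and the methyl member has the lower barrier.

The change from electronic energy to free energy moves the vinyl member's barrier by +15.0 kcal/mol and the methyl member's by +15.6 kcal/mol: the gap (the methyl member's barrier less the vinyl member's) goes from -3.3 kcal/mol to -2.7 kcal/mol and so moves by 0.6 kcal/mol.

Taking the counted pairs of the class together, 161 pairs of 208 reactions, by size, the median move is 14.5 kcal/mol for a barrier and 0.5 kcal/mol for a gap, and eight gaps of ten move by 0.8 kcal/mol or less; counted over the 97 pairs whose gap is called in electronic energy: the same order in free energy in 80, the other order in none, too close to call in 17; the count holds this pair too.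

With a further pair of the class in view, take the gap in electronic energy as the estimate of the gap in free energy, usually to within 0.8 kcal/mol; against a gap's 0.5 kcal/mol, a barrier's own median move is 14.5 kcal/mol: twice as much or more; these numbers are on the change of the kind of energy alone, not on how true the harmonic treatment is.

The gap of this pair moves by 0.6 kcal/mol, which lies within the 0.8 kcal/mol of eight in ten; the pair's order holds: the methyl member has the lower barrier in electronic energy and in free energy.

How often such an estimate holds was counted on some computed cases of the class; for further cases it may hold less often.

B3LYP-D3(BJ)/def2-SVP puts the electronic barriers too low: on the same geometries ωB97M-V/def2-TZVP gives 12.4 kcal/mol for the vinyl member and 11.7 kcal/mol for the methyl member. By those values the two barriers are too close to rank. In free energy, by the same corrections as above, they become 27.4 kcal/mol for the vinyl member and 27.3 kcal/mol for the methyl member, so there the two barriers are too close to rank.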